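`C[C:6]1=[C:7](C(F)F)[CH2:8]S[CH2:3]1>>C[c:6]1[c:7](C(F)F)[cH:8]s[cH:3]1.[H][H]`

`C[C:6]1=[C:7](c2cccc(C#N)c2)[CH2:8]S[CH2:3]1>>C[c:6]1[c:7](-c2cccc(C#N)c2)[cH:8]s[cH:3]1.[H][H]`

The two reactions drawn here belong to one class: read from left to right, each is a loss of dihydrogen from a five-membered ring (a 1,4-elimination across the ring).

Same in both: the ring and every bond change in it. Each reactant is a dihydrothiophene, a five-membered ring of one sulfur and four carbons. Going round: sulfur, C3, C6, C7, C8, back to sulfur. C3 and C8 are the two methylene carbons, each bonded to sulfur, with H3 on C3 and H8 on C8. C6 and C7 share the ring double bond, and C6 carries a methyl group. The H8-H3 bond forms, while the C3-H3 and H8-C8 bonds break. As drawn, C7-C6 drops to a single bond, and C8-C7 and C6-C3 each rise to a double bond. The one changed group sits on C7: difluoromethyl in the difluoromethyl member, attached through its carbon, and 3-cyanophenyl in the 3-cyanophenyl member, attached through a ring carbon. C7 holds neither departing hydrogen. It is bonded directly to C8, a carbon that gives up a hydrogen, and C6 lies between it and C3. Products in each member: dihydrogen and a thiophene with the methyl group still on C6 and the changed group still on C7.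

A gap is called only where it is larger than 1.0 kcal/mol; both kinds of energy are computed on one set of geometries, optimised at B3LYP-D3(BJ)/def2-SVP, with the harmonic frequencies from there; every barrier below is computed at B3LYP-D3(BJ)/def2-SVP in the gas phase; a barrier means, for both members, the height above the reactant at its lowest located minimum; the free energies are for 298.15 K, each molecule taken as an ideal gas at 1 atm.

In electronic energy, the difluoromethyl member has a barrier of 61.1 kcal/mol and the 3-cyanophenyl member one of 59.3 kcal/mol; between the two lies a gap of 1.8 kcal/mol, the 3-cyanophenyl member being the lower.

The difluoromethyl member comes to a barrier of 56.7 kcal/mol in free energy, the 3-cyanophenyl member to one of 55.5 kcal/mol, a gap of 1.2 kcal/mol with the 3-cyanophenyl member as the lower.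

The change from electronic energy to free energy moves the difluoromethyl member's barrier by -4.4 kcal/mol and the 3-cyanophenyl member's by -3.8 kcal/mol; the 3-cyanophenyl member's barrier less the difluoromethyl member's makes a gap of -1.8 kcal/mol before the change and of -1.2 kcal/mol after, a move of 0.6 kcal/mol.

Over 245 counted pairs, made of 213 reactions of this class, barriers move by 4.0 kcal/mol in the median, gaps by 0.3 kcal/mol, each taken without its sign; in eight of ten pairs the gap moves by 0.6 kcal/mol at most; the order that is called in electronic energy, in 72 pairs, stands in free energy in 52, is turned round in none and is too close to call in 20; this pair is among those counted.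

Should a further pair of this class come up, the gap in electronic energy carries over to free energy as it is, within 0.6 kcal/mol in eight cases of ten; a single barrier is another matter: its median move, 4.0 kcal/mol, is at least twice the gap's, 0.3 kcal/mol; the 0.6 kcal/mol comes from the spread of the gaps' moves and says nothing of the error of the harmonic treatment.

With 0.6 kcal/mol, the move of this pair's gap lies within the allowance of 0.6 kcal/mol; the order of the two holds, with the 3-cyanophenyl member the lower in electronic energy as in free energy.

How often such an estimate holds was counted on some computed cases of the class; for further cases it may hold less often.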